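The forecaster saw the structures, the bonds that change, the level, the medium and the question put to it. It saw no number of the calculation. The step as drawn is `COC(=O)[C:2](C(=O)OC)([CH3:5])[O:4][C:1](SC)=[S:7]>>COC(=O)[C:2](C(=O)OC)=[CH2:5].CS[C:1](=[O:4])[SH:7]`. As drawn, from left to right, this step is a Chugaev elimination.

Much can be read off these structures. C2 bears two ester groups, the methyl carbon C5 and the oxygen O4. O4 links C2 to C1, and C1 carries a methylthio group and the doubly bonded sulfur S7. In going to the products, the H5-S7 bond forms while the H5-C5 and C2-O4 bonds break. C5-C2 rises to a double bond, O4-C1 rises to a double bond, and C1-S7 drops to a single bond. The reacting atoms H5, S7, C1, O4, C2 and C5 form a ring of six atoms at the transition state.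

The forecaster reasoned that O4 should leave the fully substituted C2 with some ease. The forecaster argued that conjugation with both ester groups would stabilise the developing double bond between C2 and C5. Against this, the forecaster judged that the two esters would be poor carriers of the partial positive charge on C2. The forecaster assumed that the methyl hydrogen would get no strong assistance in moving to the soft sulfur. The forecaster concluded that the tertiary center and the conjugated product would lower the barrier on balance. For the geometry, the forecaster pictured C2-O4 as clearly stretched but still some way from broken. The forecaster pictured H5-S7 as roughly midway between a full bond and no interaction. The forecaster reasoned that both bonds would sit near the midpoint of their change, so that the transition state would be central.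

The calculation can now be set against each of these items. What follows is electronic energy at ωB97M-V/def2-TZVP on geometries from B3LYP-D3(BJ)/def2-SVP in the gas phase wherever nothing else is named, with each barrier counted from the minimum at the reactant end of the path. The overall energy balance of the step is a reaction energy in electronic energy between the minima at the two ends of the path at ωB97M-V/def2-TZVP//B3LYP-D3(BJ)/def2-SVP in the gas phase that comes to 1.3 kcal/mol. Crossing the saddle point demands a 44.0 kcal/mol barrier in electronic energy above the minimum at the reactant end of the path at ωB97M-V/def2-TZVP//B3LYP-D3(BJ)/def2-SVP in the gas phase. The blind forecast of 32.0 kcal/mol for the barrier in electronic energy above the minimum at the reactant end of the path at ωB97M-V/def2-TZVP//B3LYP-D3(BJ)/def2-SVP in the gas phase came out 12.0 kcal/mol too low.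

The geometry of that saddle point comes next, beginning with the one bond that forms. The optimised structure has H5-S7 at 1.88 Å at the transition state. The forecast of 1.65 Å for H5-S7 came out 0.23 Å too short. The same bond reaches H5-S7 at 1.35 Å at the product end of the path. The breaking carbon-oxygen bond starts from C2-O4 at 1.43 Å at the reactant end of the path and stands at C2-O4 at 2.03 Å at the transition state. The forecast of 2.05 Å for C2-O4 came out 0.02 Å too long, which counts as a hit. The remaining bond of the set comes with H5-C5 at 1.10 Å at the reactant end of the path and H5-C5 at 1.20 Å at the transition state.

The saddle point has a single imaginary frequency of 409i cm-1. Motion along that mode involves all three of these bonds. H5-S7 makes up 49% of the stretching of the three forming and breaking bonds in the imaginary mode, while C2-O4 makes up 35% of the stretching of the three forming and breaking bonds in the imaginary mode, and H5-C5 makes up 17% of the stretching of the three forming and breaking bonds in the imaginary mode.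

Lengths alone leave open how much of each bond has changed, and for that the electronic structure is needed. The charges are IAO charges and the bond orders are of Wiberg's kind, in the IAO basis, at B3LYP-D3(BJ)/def2-SVP. The three bonds that form or break show an H5-S7 bond order of 0.25 at the transition state, an H5-C5 bond order of 0.66 and a C2-O4 bond order of 0.33. The bond order of H5-C5 at the transition state, 0.66, is larger than that of C2-O4, 0.33. The three bonds of the ring that change order show a C5-C2 bond order of 1.26 at the transition state, an O4-C1 bond order of 1.45 and a C1-S7 bond order of 1.32. The charges on the oxygen run from -0.29 e on O4 at the reactant end of the path to -0.41 e on O4 at the transition state. Those on the sulfur run from -0.18 e on S7 at the reactant end of the path to -0.14 e on S7 at the transition state.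

What remains is the look of the transition state as a whole. Along the path the bonds change in one stage. H5-S7 has covered 26% of the way to its product bond order at the transition state, and H5-C5 has covered 30% of the way to its product bond order. Beside these, C2-O4 has covered 63% of the way to its product bond order. Along the path H5-S7 lags behind C2-O4, and along the path H5-C5 lags behind C2-O4. The three forming and breaking bonds have made 40% of their change in bond order on average at the transition state. The blind forecast that the transition state would be central does not hold: the transition state is early.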